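The reactant `C[C:1]1([C:4](=O)O)C[CH:6]1N` is a cyclopropane. Its ring carbon C1 carries a methyl group and the carboxyl group, whose carbon is C4. The neighbouring ring carbon C6 carries an amino group and the hydrogen H6, and the third ring atom is a methylene group. The products are the cyclopropene `C[C:1]1=[C:6](N)C1` and formic acid, `O=[CH:4]O`. As the structures are drawn, C1-C4 breaks, C6-H6 breaks, C4-H6 forms, and C1-C6 rises to a double bond. The reacting atoms C1, C4, H6 and C6 close a ring of four atoms at the transition state, so the hydrogen passes directly from one carbon to another across a small ring.

From the structures one would expect a costly step. The forecaster reasoned that a hydrogen transfer through four centres has poor orbital overlap and no lone pair to receive the hydrogen. It reasoned further that the amino and methyl groups could not offset this cost. The forecaster judged the bond from the quaternary ring carbon to the carbonyl carbon to be the weakest of those involved. It reasoned that the carbonyl carbon could accept the hydrogen only once its bond to the ring had begun to give way. The carboxyl group was therefore expected to depart ahead of the hydrogen, and the single transition state was expected to hide two stages. The forecaster thought that the cyclopropene would appear only at the end, so the transition state should lie close to the products.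

Two conventions are needed for following the path: energies are given in electronic energy at B3LYP-D3(BJ)/def2-SVP in the gas phase, unless something else is named, and a barrier is counted from the minimum at the reactant end of the path, and by bond order is meant the Wiberg bond order in the IAO basis. The place to look at the reactant end of the stretch is the four-membered ring, with H6 between C6 and C4. There, 3% into the stretch of the path in which the bonds change, the electronic energy at B3LYP-D3(BJ)/def2-SVP in the gas phase stands at 40.4 kcal/mol above the minimum at the reactant end of the path; C4-H6 is 1.86 Å long (bond order 0.04), C6-H6 is 1.13 Å long (0.86), C1-C4 is 1.51 Å long (0.93). The next matter is how the two bonds to H6 relate, and the calculation gives a plain answer: along the path C6-H6 and C4-H6 change together. For the bond from the ring to the carboxyl carbon the midpoint is what to look for, and C1-C4 reaches half of its change at 63% of the stretch of the path in which the bonds change. On the sequence: the blind forecast that C1-C4 would change before C6-H6 along the path does not hold: along the path C1-C4 lags behind C6-H6. On the shape of the path: the forecast that the path would run in two stages does not hold: the path runs in one stage.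

Where does the top of the path lie? According to the calculation, the transition state lies at 34% of the stretch of the path in which the bonds change. On its position as judged by the bonds: the blind forecast that the transition state would be late holds: judged by how far the bond changes have come, the transition state is late. For the height of the top the calculation gives a 90.4 kcal/mol barrier in electronic energy above the minimum at the reactant end of the path at B3LYP-D3(BJ)/def2-SVP in the gas phase. A single-point energy on the same geometries gives a 91.8 kcal/mol barrier in electronic energy above the minimum at the reactant end of the path at ωB97M-V/def2-TZVP//B3LYP-D3(BJ)/def2-SVP in the gas phase. On the height: the blind forecast of 80.0 kcal/mol for the barrier in electronic energy above the minimum at the reactant end of the path at B3LYP-D3(BJ)/def2-SVP in the gas phase came out 10.4 kcal/mol too low.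

What remains to inspect is the product end, where formic acid and the cyclopropene separate and the distance between C1 and C4 is the quantity to read. At that end, 100% into the stretch of the path in which the bonds change, the electronic energy at B3LYP-D3(BJ)/def2-SVP in the gas phase stands at 59.4 kcal/mol above the minimum at the reactant end of the path; C4-H6 is 1.11 Å long (bond order 0.89), C6-H6 is 2.40 Å long (0.00), C1-C4 is 2.23 Å long (0.16).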